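`O=[C:4]=[CH:3]Br.FC(F)[CH:8]=[O:1]>>O=[C:4]1[C@H:3](Br)[C@H:8](C(F)F)[O:1]1`

`O=[C:4]=[CH:3]F.FC(F)[CH:8]=[O:1]>>O=[C:4]1[C@H:3](F)[C@H:8](C(F)F)[O:1]1`

The two reactions shown share their class: either one, taken from left to right as drawn, is a [2+2] cycloaddition of a ketene with a carbonyl compound to a beta-lactone.

The left-hand side of both the bromo member and the fluoro member holds the same aldehyde, difluoroacetaldehyde, with its carbonyl carbon C8 doubly bonded to O1. Beside it stands a ketene, in which C3 is doubly bonded to C4. The right-hand side of each reaction is one molecule, with a four-membered ring of C3, C4, O1 and C8. This ring has two bonds that the left-hand side lacks: C3-C8 forms and C4-O1 forms. The double bonds C3-C4 and C8-O1 each drop to a single bond. The one changed group is the halogen atom on C3: bromine in the bromo member, fluorine in the fluoro member. On the left-hand side, it sits directly on C3, an atom whose bonds change. On the right-hand side, it sits on that same atom, now a ring carbon joined to both C4 and C8.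

Right-hand side less left-hand side, taken between the separate, relaxed molecules of the two sides: that is either member's reaction energy; the reaction energies compared are electronic ones, for the gas phase; structures are not part of the comparison: reactants and products are those optimised at B3LYP-D3(BJ)/def2-SVP for both levels; reaction energies are ranked with their signs, the more negative being the lower, and not ranked at 1.0 kcal/mol or less apart. At B3LYP-D3(BJ)/def2-SVP the bromo member shows a reaction energy of -38.9 kcal/mol, the fluoro member one of -47.6 kcal/mol; the difference comes to 8.7 kcal/mol, and the lower value belongs to the fluoro member. At B3LYP-D3(BJ)/def2-TZVP, -32.5 kcal/mol is computed as the reaction energy of the bromo member, -40.7 kcal/mol as that of the fluoro member; the two differ by 8.2 kcal/mol, with the fluoro member the lower. On paper, the fluoro member's reaction forwards and the bromo member's backwards add up to an exchange, whose energy is the fluoro member's reaction energy less the bromo member's. Putting B3LYP-D3(BJ)/def2-TZVP in place of B3LYP-D3(BJ)/def2-SVP shifts the bromo member's reaction energy by +6.4 kcal/mol and the fluoro member's by +6.9 kcal/mol; with its sign, the difference is -8.7 kcal/mol before and -8.2 kcal/mol after the change, 0.5 kcal/mol apart. For this class the count runs over 461 pairs, which draw on 357 reactions: this change of level shifts a reaction energy by 6.2 kcal/mol and the difference within a pair by 0.4 kcal/mol, median sizes; in eight pairs out of ten the difference changes by at most 1.1 kcal/mol; a lower member is named at B3LYP-D3(BJ)/def2-SVP in 393 pairs; at B3LYP-D3(BJ)/def2-TZVP that member stays lower in 382, gives way in none, and the call is too close in 11; the pairs counted for the class include this pair. For a pair of the class that was not counted, carry the difference at B3LYP-D3(BJ)/def2-SVP over unchanged; eight times out of ten the difference at B3LYP-D3(BJ)/def2-TZVP lies within 1.1 kcal/mol of that; the ranking is kept in 382 of 393 ranked pairs; a difference changes by 0.4 kcal/mol in the median, a reaction energy on its own shifts by 6.2 kcal/mol: at least twice as much; the accuracy of either level is not what these counts test. Carried over unchanged, this pair's difference would be off by 0.5 kcal/mol, within the 1.1 kcal/mol allowed; the ranking is the same both times: the fluoro member lies lower at B3LYP-D3(BJ)/def2-SVP and at B3LYP-D3(BJ)/def2-TZVP.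

How often such an estimate holds was counted on some computed cases of the class; for further cases it may hold less often.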